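Look at the step as drawn: `CC1(C)CC(=O)[N-:6]/[N+:9]1=[CH:8]/C.[CH2:2]=[O:4]>>CC1(C)CC(=O)[N:6]2[N:9]1[C@@H:8](C)[CH2:2][O:4]2`. Two bonds have to be made, C8-C2 and N6-O4. No bond has to break outright, but C8-N9 drops to a single bond, and C2-O4 drops to a single bond. The step drawn here, read from left to right, is a 1,3-dipolar cycloaddition of an azomethine imine to a carbonyl group. This way round is one of two ways in which these two partners could add; calculation alone does not settle which way such partners take in an experiment.

Who brings what? Partner A is `C/[CH:8]=[N+:9]1/[N-:6]C(=O)CC1(C)C`, which bears N6, C8 and N9, and partner B is `[CH2:2]=[O:4]`, which bears C2 and O4. Partner A carries a five-membered ring. In that ring N6 bears the negative charge and N9 the positive one. A carbonyl group stands next to N6, and a carbon with two methyl groups stands next to N9. Outside the ring, C8 bears one methyl group and one hydrogen, while C2 bears two hydrogens.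

What is open, then? Do the two new bonds arise in a single stage, or is there an intermediate between them? Which one moves first? Which partner gives electrons? You need a yardstick for progress: by bond order is meant the Wiberg bond order in the IAO basis, by charge the IAO charge, at B3LYP-D3(BJ)/def2-SVP.

In the calculation, the path runs in one stage, and along the path C8-C2 changes before N6-O4. Now stop at the transition state, which has a single imaginary frequency of 231i cm-1. How long are the new bonds there? The optimised structure has lengths of 1.77 Å for C8-C2 and 2.17 Å for N6-O4 at the transition state. And in the finished ring? The path ends with C8-C2 measuring 1.56 Å at the product end of the path and N6-O4 measuring 1.53 Å.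

How far has each bond come? C8-C2 has covered 70% of the way to its product bond order at the transition state, while N6-O4 has covered 32% of the way to its product bond order. Where does that leave the transition state on the path? The two forming bonds have made 51% of their change in bond order on average, and the transition state is central. What about the two bonds drawn double? At this point you find a bond order of 1.13 for C8-N9 at the transition state and a bond order of 1.36 for C2-O4.

Now, which partner gives electrons? Partner A has given up 0.30 e of charge at the transition state, and partner B has taken up 0.30 e of charge at the transition state. Look at the orbitals of the two partners as well: the gap from the HOMO of partner B to the LUMO of partner A at B3LYP-D3(BJ)/def2-SVP, 6.0 eV, is larger than the gap from the HOMO of partner A to the LUMO of partner B at B3LYP-D3(BJ)/def2-SVP, 4.5 eV.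

How high is the climb? Unless something else is named, an energy here is an electronic energy at ωB97M-V/def2-TZVP on geometries from B3LYP-D3(BJ)/def2-SVP in the gas phase and a barrier is counted from the separated molecules. The calculation gives the step a barrier of 15.8 kcal/mol at ωB97M-V/def2-TZVP//B3LYP-D3(BJ)/def2-SVP in the gas phase, in electronic energy, above the separated molecules. What does it cost to bend each partner into shape, and what comes back from their contact? The 23.0 kcal/mol of electronic energy to distort partner A, the 20.0 kcal/mol of electronic energy to distort partner B and the electronic interaction energy of -32.0 kcal/mol between them add up to the barrier of 11.0 kcal/mol in electronic energy above the separated molecules at B3LYP-D3(BJ)/def2-SVP in the gas phase. And where does the step end? The two sides are separated by a -0.1 kcal/mol reaction energy at ωB97M-V/def2-TZVP//B3LYP-D3(BJ)/def2-SVP in the gas phase, in electronic energy, between the separate, relaxed molecules of the two sides.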